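A: The forecaster saw the reaction as drawn, `c1(-c2n(nc[c:5]2[Cl:1])C)cn(C)c(c1)C(=O)N[C@H]1[C@@H](CCNC1)c1ccc(Cl)cc1.c1ccn[n-:7]1>>c1cc(ccc1Cl)[C@H]1[C@H](NC(c2cc(-c3n(nc[c:5]3-[n:7]3cccn3)C)cn2C)=O)CNCC1.[Cl-:1]`, and it was told which bonds change. C5-N7 forms and C5-Cl1 breaks. It saw no number of the calculation.
B: What kind of step is that?
A: The change drawn is an attack of an anionic nucleophile at an aromatic carbon that bears a halogen.
B: What can be read off the drawing?
A: The ring that bears the chlorine in the substrate has five atoms, two of them nitrogen. The pyrazolide carries its negative charge on N7, as drawn.
B: And how did the forecaster get from there to a barrier?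
A: The forecaster reasoned that C5 was the most electron-rich carbon of its ring and a poor site for addition. It reasoned that no nitro, cyano or carbonyl group stood on the ring to hold negative charge. The forecaster judged the pyrazolide to be a delocalised and fairly weak nucleophile.
B: Anything on the two partners before the attack?
A: The forecaster expected them to be strongly bound in the gas phase. Part of that binding should be lost at the saddle point, and that loss should raise the barrier.
B: And the two bonds at the transition state?
A: The forecaster reasoned that the ring could not accept charge well. It expected C5-N7 to be substantially formed at the saddle point. It expected C5-Cl1 to be clearly stretched there, with the chloride not yet gone.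
B: What stands behind the calculated values?
A: The coordinates and energies were produced by a neural network potential, OrbMol v2. Barriers start from the two partners' complex, in gas-phase electronic energy.
B: How high is the barrier?
A: The calculation finds a barrier of 45.0 kcal/mol. The blind forecast of 41.0 kcal/mol for the barrier proved 4.0 kcal/mol too low. One conformer and arrangement of the partners was followed, and a lower one may exist.
B: And the energy of the whole step?
A: The step has a reaction energy of -29.4 kcal/mol, from the first minimum to the last, where the products stay together as one complex.
B: Now the new bond, C5-N7?
A: The charges and the Wiberg bond orders are those of GFN2-xTB. For this bond the computation yields a C5-N7 separation of 1.41 Å in the path's last minimum, beside a C5-N7 separation of 1.86 Å at the saddle. The guess of 1.75 Å for C5-N7 proved 0.11 Å too short. The same picture gives a bond order of 0.46 for C5-N7.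
B: And C5-Cl1?
A: This bond carries a bond order of 0.78 for C5-Cl1. Beside that stand C5-Cl1 at 1.73 Å in the path's first minimum and C5-Cl1 at 1.88 Å at the saddle point. The guess of 2.20 Å for C5-Cl1 turned out 0.32 Å too long. The potential approximates ωB97M-V/def2-TZVPD. The energy of the saddle point was lowered by three tenths of a kcal/mol, to agree with DFT on similar steps.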